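`C[C:6](C(F)(F)F)=[CH2:3].O=[N+]([O-])c1cccc([C:8](=[O:4])[O:7][OH:1])c1>>C[C@@:6]1(C(F)(F)F)[CH2:3][O:1]1.O=[N+]([O-])c1cccc([C:8]([OH:4])=[O:7])c1`

`C[C:6](C(F)(F)F)=[CH2:3].C1CC1[C:8](=[O:4])[O:7][OH:1]>>C[C@:6]1(C(F)(F)F)[CH2:3][O:1]1.C1CC1[C:8]([OH:4])=[O:7]`

Each of the two reactions drawn here, read from left to right, is an epoxidation of an alkene by a peracid (the Prilezhaev reaction).

One change separates the reactants in the two drawings: the group on C8 is a 3-nitrophenyl group in the 3-nitrophenyl member and a cyclopropyl group in the cyclopropyl member. The 3-nitrophenyl group is a benzene ring with a nitro group meta to its point of attachment. The cyclopropyl group is a three-membered carbon ring. Everything else on the left-hand side is shared. The alkene has a methylene end, C3, double-bonded to C6, and C6 carries a methyl group and a trifluoromethyl group. The other partner is a peracid: C8 is a carbonyl carbon, double-bonded to O4 and single-bonded to O7, O7 is bonded to O1, and O1 carries H1.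

The bond changes are the same in both members. Three bonds form: C3-O1, C6-O1 and H1-O4. Two break: O1-H1 and O1-O7. C3-C6 drops to a single bond, C8-O4 drops to a single bond, and O7-C8 rises to a double bond. Now the position of the changed group: it sits on C8, and C8 forms and breaks no bond, though it is next to O4, which gains H1, and O7, which loses O1. The group itself is bonded to no atom that gains or loses a bond. The products are an epoxide, a three-membered ring of two carbons and one oxygen with the methyl and trifluoromethyl groups on one ring carbon, and a carboxylic acid that still carries its member's group. The epoxides in the two drawings are mirror images, but each reaction gives both enantiomers.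

Two barriers that lie 1.0 kcal/mol or less apart count as too close to call; the energies in both media rest on the geometries optimised in the gas phase; every barrier below is an electronic energy at B3LYP-D3(BJ)/def2-SVP; a barrier means, for both members, the height above the separated molecules.

The barriers in the gas phase are 13.6 kcal/mol for the 3-nitrophenyl member and 15.5 kcal/mol for the cyclopropyl member; the 3-nitrophenyl member's is the lower by 1.9 kcal/mol.

In a conductor-like polarizable continuum model of toluene the barrier is 12.9 kcal/mol for the 3-nitrophenyl member and 14.6 kcal/mol for the cyclopropyl member: the two lie 1.7 kcal/mol apart, and the 3-nitrophenyl member has the lower barrier.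

From the gas phase to the conductor-like model of toluene the 3-nitrophenyl member's barrier moves by -0.7 kcal/mol and the cyclopropyl member's by -0.9 kcal/mol: the gap (the cyclopropyl member's barrier less the 3-nitrophenyl member's) goes from +1.9 kcal/mol to +1.7 kcal/mol and so moves by 0.2 kcal/mol.

Over 549 counted pairs, made of 402 reactions of this class, the same change of medium moves a barrier by 0.8 kcal/mol in the median and a pair's gap by 0.3 kcal/mol, sizes without sign; eight of ten gaps move by 0.7 kcal/mol or less; of the 388 pairs whose gap is called in the gas phase, the order in the conductor-like model of toluene is the same in 357, the reverse in none and too close to call in 31; this pair is among those counted.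

For a further pair of this class, the estimate of the gap in the conductor-like model of toluene is the gap in the gas phase, to within 0.7 kcal/mol in eight cases of ten; against a gap's 0.3 kcal/mol, a barrier's own median move is 0.8 kcal/mol: twice as much or more; the 0.7 kcal/mol comes from the spread of the gaps' moves and says nothing of the error of the continuum model.

The gap of this pair moves by 0.2 kcal/mol, which lies within the 0.7 kcal/mol that covers eight cases of ten; the 3-nitrophenyl member has the lower barrier in the gas phase and in the conductor-like model of toluene alike: the order holds.

How often such an estimate holds was counted on some computed cases of the class; for further cases it may hold less often.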